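Student: From the drawn structures alone, how high would you put the barrier of this step, and what does the transition state look like?

Tutor: Let me answer through a forecaster who was shown only the structures. On seeing them, the forecaster thought of a four-membered arrangement of the reacting atoms in which the carbamic acid carbon is handed from one nitrogen to the other. Here is what anyone can read off the drawing. The reactant is `C[N:9](C)[CH:8](C)[NH:3][C:6](=O)O`. In it C8 carries a methyl group and two nitrogens: N9, which bears two methyl groups, and N3, which bears a hydrogen and C6. C6 is the carbon of the carbamic acid group. The products are `[H]/[N:3]=[CH:8]\C` and `C[N:9](C)[C:6](=O)O`. Between these pictures N9-C6 forms, N3-C6 breaks and C8-N9 breaks, while C8-N3 rises to a double bond. The reacting atoms N9, C8, N3 and C6 form a ring of four atoms at the transition state.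

Now the reasoning toward the barrier. The forecaster reasoned that N9 should be a good nucleophile and C6 an electrophilic carbon, so that the new bond should develop readily. It reasoned that the lone pair on N3 could push toward C8 and help N9 to depart. Against this, the forecaster expected a cost from the acute angles of a four-centre arrangement with two sigma bonds stretched at once. The forecaster judged that exchanges of this four-centre kind should be costly, but that the push from the two nitrogen lone pairs should keep the cost down. From these two sides it guessed its barrier.

On the look of the transition state, the forecaster argued that bond forming and bond breaking should be coupled and that the energy change from one neutral molecule to two should be small. It therefore expected a central transition state. For the two breaking bonds, the forecaster expected both to be clearly stretched. It guessed C8-N9 as the longer of the two, since the forecaster thought its breaking would be assisted by the N3 lone pair. N3-C6, in the forecaster's view, would still be partly kept by conjugation of the amide type.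

The RGD1 data set reports no path followed from this saddle point at a DFT level; it assigned the saddle point to this reaction with a trained classifier. The saddle point and the energies are the set's: electronic energies at B3LYP-D3/TZVP in the gas phase, each side as the set optimised it, each molecule on its own. Ours, at B3LYP-D3(BJ)/def2-SVP on the set's geometries, are the bond orders (Wiberg, IAO basis) and the IAO charges.

Begin with the geometry of the four-atom ring. The optimised saddle point has N3-C6 at 1.81 Å at the transition state. For this bond, the forecast of 1.95 Å for N3-C6 came out 0.14 Å too long, which counts as a hit. Opposite it in the ring the calculation finds C8-N9 at 1.98 Å. The forecast of 2.05 Å for C8-N9 came out 0.07 Å too long, which counts as a hit. The forming bond completes the picture with N9-C6 at 1.58 Å.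

How far has each bond come in bond order? For the two breaking bonds, N3-C6 has made 57% of its change in bond order, and C8-N9 has made 57% of its change in bond order. For the forming bond, N9-C6 has made 65% of its change in bond order. The bond that turns into the imine double bond shows a C8-N3 bond order of 1.40. Averaged, the three forming and breaking bonds have made 60% of their change in bond order on average. On where that places the saddle point between the two sides: the blind forecast that the transition state would be central holds: this is a central transition state.

Now the energies, which is what you asked about. The two products stand against the reactant with a reaction energy that comes to 14.7 kcal/mol. For the back reaction there is a 43.3 kcal/mol reverse barrier above the separate products. In the forward direction the computed result is a barrier above the reactant that comes to 58.1 kcal/mol. As to the height, the blind forecast of 32.0 kcal/mol for the barrier came out 26.1 kcal/mol too low.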